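`C[N+:6](=[CH2:2])[N-:9]C(=O)C(F)(F)F.Clc1cccc([C:1]#[CH:4])c1>>C[N:6]1[CH2:2][C:1](c2cccc(Cl)c2)=[CH:4][N:9]1C(=O)C(F)(F)F`

`C[N+:6](=[CH2:2])[N-:9]C(=O)C(F)(F)F.N#CC[C:1]#[CH:4]>>C[N:6]1[CH2:2][C:1](CC#N)=[CH:4][N:9]1C(=O)C(F)(F)F`

Taken from left to right as drawn, each of the two reactions is a 1,3-dipolar cycloaddition of an azomethine imine to an alkyne.

Both reactions have the same azomethine imine on the left-hand side. Its methylene carbon C2 is double-bonded to N6, which carries a methyl group and the formal positive charge; N6 is joined to N9, which carries the formal negative charge and a trifluoroacetyl group. The other molecule on the left-hand side of each reaction is a terminal alkyne, with a triple bond between C1 and C4. C4 is the end that bears a hydrogen, and C1 bears the group that differs.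

Each right-hand side is one neutral five-membered ring with two adjacent nitrogens. Two new bonds make that ring: C2-C1 forms, and N9-C4 forms. No bond is lost outright, and the two formal charges are gone. C2-N6 drops to a single bond, and C1-C4 is a double bond on the right-hand side.

The changed group stands on C1 on both sides of each reaction, directly on an atom whose bonds change. In the 3-chlorophenyl member, C1 carries a benzene ring directly, with the chlorine meta to the ring carbon attached to C1. In the cyanomethyl member, C1 carries a methylene group, and the cyano group is attached to that methylene, one atom away from C1.

Only the level changes; the reaction energies stay electronic and in the gas phase; at neither level is a structure relaxed again: reactants and products stand as optimised at B3LYP-D3(BJ)/def2-SVP; which member has the lower, that is the more negative, reaction energy is said only for differences above 1.0 kcal/mol; either member's reaction energy is a difference between the separate, relaxed molecules of the two sides: right-hand side less left-hand side.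

For the reaction energy at B3LYP-D3(BJ)/def2-SVP the calculation returns -62.0 kcal/mol for the 3-chlorophenyl member and -62.9 kcal/mol for the cyanomethyl member; with a difference of 0.9 kcal/mol no lower member is named.

The 3-chlorophenyl member has a reaction energy of -53.3 kcal/mol at B3LYP-D3(BJ)/def2-TZVP, the cyanomethyl member one of -54.6 kcal/mol; the difference comes to 1.3 kcal/mol, and the lower value belongs to the cyanomethyl member.

The difference, the cyanomethyl member's reaction energy less the 3-chlorophenyl member's, is itself a reaction energy: that of a formal exchange, the cyanomethyl member's reaction run forwards and the 3-chlorophenyl member's run backwards.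

Putting B3LYP-D3(BJ)/def2-TZVP in place of B3LYP-D3(BJ)/def2-SVP shifts the 3-chlorophenyl member's reaction energy by +8.7 kcal/mol and the cyanomethyl member's by +8.3 kcal/mol; the difference reads -0.9 kcal/mol at B3LYP-D3(BJ)/def2-SVP and -1.3 kcal/mol at B3LYP-D3(BJ)/def2-TZVP and so changes by 0.4 kcal/mol.

The count for this class covers 263 pairs built from 257 reactions: the median shift of a reaction energy is 9.1 kcal/mol in size, the median change of a difference 0.4 kcal/mol; eight in ten differences change by 0.8 kcal/mol or less; for the 197 pairs that can be ranked at B3LYP-D3(BJ)/def2-SVP, the ranking at B3LYP-D3(BJ)/def2-TZVP is the same in 189, reversed in none and too close to call in 8; this pair is one of the pairs counted for the class.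

For one more pair from the class, take the difference at B3LYP-D3(BJ)/def2-TZVP to be its value at B3LYP-D3(BJ)/def2-SVP: within 0.8 kcal/mol of that value eight times out of ten; the ranking is kept in 189 of 197 ranked pairs; for a single reaction energy the median shift is 9.1 kcal/mol: at least twice a difference's 0.4 kcal/mol; whether either level is right in itself, these counts do not say.

This pair's own difference changes by 0.4 kcal/mol between the two settings, within the rule's 0.8 kcal/mol; at B3LYP-D3(BJ)/def2-SVP no lower member can be named, while at B3LYP-D3(BJ)/def2-TZVP the cyanomethyl member lies lower.

How often such an estimate holds was counted on some computed cases of the class; for further cases it may hold less often.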